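Begin at the reactant end of the path, before any bond has started to change. Two molecules stand on the left of the arrow and one on the right: `CC(C)/[CH:2]=[S+:9]/[O-:7].C[C:5](c1ncco1)=[CH2:8]>>CC(C)[C@H:2]1[S:9][O:7][C@:5](C)(c2ncco2)[CH2:8]1`. As drawn, from left to right, this step is a 1,3-dipolar cycloaddition of a sulfine (a thiocarbonyl oxide) to an alkene.

What do you have on the left? The sulfine is `CC(C)/[CH:2]=[S+:9]/[O-:7]`. Its carbon C2 carries one hydrogen and an isopropyl group, and C2 is double-bonded to S9. S9 holds O7 and bears the formal positive charge, while O7 bears the formal negative charge. The three atoms C2, S9 and O7 are the dipole that the name of the class speaks of.

The alkene is `C[C:5](c1ncco1)=[CH2:8]`. Its double bond runs between C5 and C8. C8 is a methylene end, with two hydrogens and no other group. C5 carries two groups, a methyl group and an oxazole ring. That ring has five atoms, among them one nitrogen and one oxygen, and it is joined to C5 through the carbon that stands between those two heteroatoms.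

And on the right? The product is `CC(C)[C@@H:2]1[CH2:8][C@@:5](C)(c2ncco2)[O:7][S:9]1`: one molecule, with the formal charges gone and a new ring of five atoms. Walk round it and you pass C2, S9, O7, C5, C8 and come back to C2. Sulfur and oxygen sit side by side in that ring.

Which bonds have to change? Two bonds form. C2-C8 is a new bond, joining the carbon with the isopropyl group to the methylene end. O7-C5 is a new bond, joining the oxygen of the sulfine to the carbon with the methyl group and the oxazole ring. What gives way? C2-S9 drops to a single bond, and C8-C5 drops to a single bond. No atom leaves: everything on the left is there on the right. The isopropyl group stays on C2, and the methyl group and the oxazole ring stay on C5.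

Between the two ends lies a saddle point, and the path was followed from it down to both sides. At the saddle point the reacting atoms form a ring of five atoms, and the shape is endo. Endo and exo go by the alkene's methyl group here, and not by its aryl group. How far have C2-C8 and O7-C5 come by then, and where does that place this step among its like?

At B3LYP-D3(BJ)/def2-SVP in the gas phase: electronic energies, counted from the complex of the two partners; a bond's progress is the share made of its change in Wiberg bond order between the path's two ends. 13.1 kcal/mol up to the saddle point, -32.8 kcal/mol from end to end of the path. At the saddle point C2-C8 measures 2.08 Å (bond order 0.46) and O7-C5 measures 2.49 Å (bond order 0.18). 32%: so far, on the mean, the two forming bonds have come at the saddle point; over 299 steps of the class, computed alike, the median is 37%, and the middle eight tenths run from 33% to 39%: this step lies at the lower edge of that span, within a point of its end. Of these steps the half with a reaction energy of -30.6 kcal/mol or under has its saddle points at a median of 36%, the other half at 38%: in this class the bonds have come less far at the saddle points of the more downhill steps; this step is of the more downhill half. Beside two other classes computed alike, from the most downhill on, each with its median reaction energy and the median of how far the bonds have come at its saddle points: 205 steps of the kind a 1,3-dipolar cycloaddition of a nitrile sulfide to an alkyne: -75.4 kcal/mol, 18%; this step's own class, 299 steps: -30.6 kcal/mol, 37%; 408 steps of the kind a cheletropic loss of sulfur dioxide from a 3-sulfolene to a diene: +1.1 kcal/mol, 54%. Within 4 points of the median of this step's class: there lie eight of ten or more of its steps, and so much a next step of the class has to allow for; less far the more downhill that next step is. The def2-SVP basis is too small for the bonds of oxidised sulfur. On the same geometries the more reliable ωB97M-V/def2-TZVP gives this step a barrier of 21.0 kcal/mol and a reaction energy of -29.8 kcal/mol. At ωB97M-V/def2-TZVP the median reaction energy for this step's class would be about -27 kcal/mol in place of -30.6 kcal/mol. At ωB97M-V/def2-TZVP the median reaction energy for the 1,3-dipolar cycloaddition of a nitrile sulfide to an alkyne would be about -83 kcal/mol in place of -75.4 kcal/mol. At ωB97M-V/def2-TZVP the median reaction energy for the cheletropic loss of sulfur dioxide from a 3-sulfolene to a diene would be about +14 kcal/mol in place of +1.1 kcal/mol.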